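Start with the groups at the reacting atoms, straight off the drawing: `COC[C@@H:5]1[CH:2]=[CH:7][CH2:3][C:9](=O)[O:6]1>>COC/[CH:5]=[CH:2]\[CH:7]=[CH2:3].O=[C:9]=[O:6]`. The ring's only carbon substituent is the methoxymethyl group, and it sits on C5, which also carries one hydrogen and is the single stereocentre of `COC[C@@H:5]1[CH:2]=[CH:7][CH2:3][C:9](=O)[O:6]1`. The ether oxygen of that group stands one methylene away from C5. Besides these, C5 is bonded to the ring oxygen O6 and to the alkene carbon C2. O6 links C5 to C9. C9 is the carbonyl carbon, so the ring is a cyclic ester, and C9 carries its carbonyl oxygen and no hydrogen. C3 is a methylene between C9 and C7. C2 and C7 each carry one hydrogen and share the ring's double bond. The ring itself has six members, five carbons and one oxygen, and every one of them carries a label.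

The step drawn here, read from left to right, is a retro-hetero-Diels-Alder loss of carbon dioxide from a 3,6-dihydro-2-pyranone to a diene.

Now the account of the bonds. The right side holds two molecules, the diene `[CH2:3]=[CH:7]/[CH:2]=[CH:5]\COC` and carbon dioxide `O=[C:9]=[O:6]`. Two bonds break, C3-C9 and C5-O6, and the ring opens at both of them. Every bonded pair on the right is already bonded on the left, so the remaining changes are changes of order. O6-C9 rises to a double bond, and C9 leaves with O6 and the carbonyl oxygen as carbon dioxide. In the four-carbon piece that stays behind, C3-C7 rises to a double bond, C2-C5 rises to a double bond, and C7-C2 drops to a single bond. C3 ends up as the methylene end of the diene. The methoxymethyl group stays on C5, at the other end of the diene, and C5 keeps its one hydrogen. The stereocentre at C5 is gone on the right; in its place the drawing has the methylene of that group and C7 cis across the double bond between C2 and C5.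

Energies are electronic, at B3LYP-D3(BJ)/def2-SVP in the gas phase, counted from the minimum at the reactant end of the path; how far a bond has come means the share made of its change in Wiberg bond order between the path's two ends. The step has a barrier of 44.5 kcal/mol and a reaction energy of +1.9 kcal/mol. The saddle point in numbers: C3-C9 1.79 Å (bond order 0.59) and C5-O6 2.21 Å (bond order 0.25). At the saddle point the two breaking bonds have come 56% of their way on the mean; its class, 409 steps computed alike, has a median of 53%, with eight of ten from 50% to 56%: this step lies at the upper edge of that span, within a point of its end. Up to a reaction energy of -0.4 kcal/mol, their median, these steps make up the half with the lower reaction energies, with saddle points at a median of 53%; the other half at 54%: within a point of each other: in this class the two halves do not part; this step is of the half with the higher reaction energies. Taken class by class, 87 classes computed alike: the classes' saddle points lie at a median of 27% in the third with the most downhill median reaction energies (-107.9 kcal/mol to -31.5 kcal/mol), 39% in the middle third, 51% in the third at the uphill end (-9.5 kcal/mol to +39.7 kcal/mol); this step's class, at -0.4 kcal/mol, belongs to the last third; for related steps textbooks know this direction, the more downhill the earlier the saddle point, as the Hammond postulate. Of every 100 steps of this step's class 0 have the bond in C3-C9's place further along at the saddle point, 100 the one in C5-O6's place, and in 0 the two are level or no call can be made; in this step C5-O6 is the further along. Within 3 points of the median of this step's class: there lie eight of ten or more of its steps, and so much a next step of the class has to allow for.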